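Seeing `c1(OC)ccc(-c2noc(c2-c2cc(ccc2)OC)[C:9](=O)[O-:2])cc1.[CH2:3]([Br:7])c1ccc(cc1)F>>c1cc(ccc1-c1c(c(on1)[C:9]([O:2][CH2:3]c1ccc(F)cc1)=O)-c1cccc(OC)c1)OC.[Br-:7]`, the forecaster thought of O2 attacking C3 and expelling Br7. The change drawn is a substitution of halide by a carboxylate. In the drawing, O2 belongs to the carboxylate group on C9, and C9 sits on the five-membered isoxazole ring. C3 is the methylene carbon of the fluorobenzyl bromide and carries Br7. The product is an ester: O2-C3 forms and C3-Br7 breaks.

The forecaster reasoned that the ring would make this carboxylate a weak base and a modest nucleophile. It argued that charge shared over two oxygens should lower its reactivity further. The benzylic carbon was expected to help, with the aromatic ring overlapping the nearly planar carbon at the transition state. Bromide should be a good leaving group. The forecaster judged that the loss of soft modes between the two bound partners would add slightly to the barrier. A downhill step should have a somewhat early transition state, though the benzylic system should favour a loose one. The forecaster expected C3-Br7 to be stretched there, and it expected O2-C3 to be long, well beyond its final length.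

The source of the coordinates and energies is a neural network potential, OrbMol v2. The scale is gas-phase free energy (low modes after Grimme, 298 K, 1 atm), from the two partners' complex, save where noted. For the height of the step, the calculation arrives at a 17.7 kcal/mol barrier. The blind forecast of 14.5 kcal/mol for the barrier lies 3.2 kcal/mol under the calculated value. The path started from a single starting conformer.

The structure of the saddle point comes next. GFN2-xTB gave both the charges and the Wiberg bond orders. Bonding in that structure comes as a bond order of 0.33 for O2-C3 in the transition state, a bond order of 0.46 for C3-Br7 and a bond order of 1.37 for C9-O2. For the two partners, the substrate has given up charge at the transition state, and the fluorobenzyl bromide has taken up charge at the transition state.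

Distances remain. O2 and C3 are bonded in the product, with O2-C3 of length 1.47 Å in the path's last minimum. The computed saddle point has O2-C3 of length 1.99 Å at the saddle point. The forecast of 2.04 Å for O2-C3 is 0.05 Å longer than the calculated value. C3 and Br7 are bonded in the reactants, with C3-Br7 at 1.98 Å at the path's reactant end. The same pair of atoms in the saddle point shows C3-Br7 at 2.53 Å in the transition structure. The guess of 2.36 Å for C3-Br7 is 0.17 Å shorter than the calculated value. The potential was built to copy ωB97M-V with def2-TZVPD.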